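The question is which bonds change between the labelled atoms in the step `C/[N:3]=[C:2](\C)[O:6][C:4](=O)c1cccc([N+](=O)[O-])c1>>C[N:3]([C:2](C)=[O:6])[C:4](=O)c1cccc([N+](=O)[O-])c1`, and what barrier the calculation gives for it. The step drawn here, read from left to right, is a Mumm rearrangement.

The bond to be made is N3-C4, and the bond to be broken is O6-C4. Two further bonds change their order in the same step: C2-O6 rises to a double bond, and C2-N3 drops to a single bond. The reacting atoms form the chain C4, O6, C2, N3 in the reactant `C/[N:3]=[C:2](\C)[O:6][C:4](=O)c1cccc([N+](=O)[O-])c1`, with C4 three bonds from N3. C2 bears a methyl group, is double-bonded to N3 and is single-bonded to O6. N3 bears a second methyl group. As drawn, the two methyl groups stand on the same side of the N3-C2 double bond, and O6 stands on the opposite side. O6 bridges C2 and C4. C4 is a carbonyl carbon: it bears a doubly bonded oxygen that has no label and a six-membered aromatic ring. That ring carries a nitro group meta to C4. The bonds of the aromatic ring and the nitro group stay as drawn on both sides of the arrow. Reactant and product are isomers, with the same atoms on both sides. In the product `C[C:2](=[O:6])[N:3](C)[C:4](=O)c1cccc([N+](=O)[O-])c1`, the new N3-C4 bond gives N3 three carbon neighbours: its methyl group, C2 and C4. C2 is now a carbonyl carbon with O6 as its oxygen and makes up an acetyl group on N3, and C4 bears its carbonyl oxygen and the aromatic ring.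

Geometries from B3LYP-D3(BJ)/def2-SVP; on them electronic energies in the gas phase, barriers from the reactant at its lowest located minimum. 19.9 kcal/mol at B3LYP-D3(BJ)/def2-SVP, 19.8 kcal/mol at B3LYP-D3(BJ)/def2-TZVP: this step's barrier moves by -0.1 kcal/mol between the two. The 39 steps of its class computed alike show 0.0 kcal/mol in the median for that change, eight of ten between -0.5 kcal/mol and +0.5 kcal/mol: this step lies inside that span. The class's median move, 0.0 kcal/mol, is small: what counts on a next step of this class computed alike is the allowance: the barrier at B3LYP-D3(BJ)/def2-SVP with the median added came within 0.5 kcal/mol of the barrier at B3LYP-D3(BJ)/def2-TZVP in eight of ten or more of these steps. On this step itself 19.9 kcal/mol with the median added gives 19.9 kcal/mol, 0.1 kcal/mol from the 19.8 kcal/mol at B3LYP-D3(BJ)/def2-TZVP: within that allowance.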